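Let me read the structures as drawn. The first reaction is `COC(=O)C[N+:8](=[CH2:7])[O-:4].CO[CH:6]=[CH2:1]>>COC(=O)C[N:8]1[CH2:7][CH2:1][C@H:6](OC)[O:4]1`. N8 carries a carbon that bears an ester group. The alkene carries a methoxy group on C6, and C1 is a bare methylene end. Two bonds form: C7-C1 and O4-C6. That closes a five-membered ring. C7-N8 drops to a single bond, and C1-C6 drops to a single bond.

Now the one change. The second alkene is `[CH2:1]=[CH:6][N+](=O)[O-]`. The nitro group stands where the methoxy group stood, directly on C6, an atom that takes up a new bond. The nitrone stays untouched.

What would this swap do? The forecaster reasoned that the nitro group would drain the double bond. It reasoned that the alkene would be polarised and that the transition state would be reached at low cost. It thought the methoxy alkene would donate into the nitrone. It judged that this pairing would have a wider orbital gap than the one offered by the nitro group. The forecaster expected the nitro member to have the lower barrier and guessed the size of that gap.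

The level is ωB97M-V/def2-TZVP//B3LYP-D3(BJ)/def2-SVP in the gas phase, the energies are given in electronic energy and a barrier is counted from the separated molecules, unless something else is named. As for the two members side by side, the blind forecast that the nitro member would have the lower barrier holds: the barrier in electronic energy above the separated molecules at ωB97M-V/def2-TZVP//B3LYP-D3(BJ)/def2-SVP in the gas phase for the methoxy member, 9.0 kcal/mol, is higher than that for the nitro member, 3.7 kcal/mol. The blind forecast of 4.0 kcal/mol for the gap by which the nitro member would lie below the other, both barriers taken in electronic energy above the separated molecules at ωB97M-V/def2-TZVP//B3LYP-D3(BJ)/def2-SVP in the gas phase, came out 1.3 kcal/mol too small, which counts as a hit. Going from the methoxy member to the nitro member, the barrier in electronic energy above the separated molecules at ωB97M-V/def2-TZVP//B3LYP-D3(BJ)/def2-SVP in the gas phase of the nitro member lies 5.3 kcal/mol below that of the methoxy member.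

Now I go into the two transition states. The bond orders are of Wiberg's kind, in the IAO basis and the charges are IAO charges, at B3LYP-D3(BJ)/def2-SVP. The group stands on C6. The bond to ask about next is O4-C6, and I take C7 with it. The two members are about the same in the share of its change in bond order that O4-C6 has made and the charge on C7, all at the transition state.

Next I turn to the other new bond. C7-C1 stands at 41% of its change in bond order at the transition state of the methoxy member, and C7-C1 stands at 46% of its change in bond order at the transition state of the nitro member. I set the two new bonds of the nitro member against each other. At the transition state of the nitro member, O4-C6 is less advanced than C7-C1.

C6 carries the group, and I check its charge now. The charge on C6 at the transition state of the methoxy member, 0.11 e, is more positive than that at the transition state of the nitro member, -0.07 e. C1 is the other alkene carbon. The charge on C1 at the transition state of the methoxy member, -0.35 e, is more negative than that at the transition state of the nitro member, -0.28 e.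

I jump to the end of the step, the closed ring. The reaction energy in electronic energy between the separate, relaxed molecules of the two sides at ωB97M-V/def2-TZVP//B3LYP-D3(BJ)/def2-SVP in the gas phase for the methoxy member, -42.5 kcal/mol, and that for the nitro member, -42.7 kcal/mol, are about the same.

Back to the transition state, and to the oxygen of the nitrone. The charge on O4 at the transition state of the nitro member, -0.39 e, is more positive than that at the transition state of the methoxy member, -0.50 e. Does the charge on O4 go along with the barrier here?

In this pair the lower barrier in electronic energy above the separated molecules at ωB97M-V/def2-TZVP//B3LYP-D3(BJ)/def2-SVP in the gas phase goes with the less negative charge on O4 at the transition state.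

Now the geometry's own level. The barrier in electronic energy above the separated molecules at B3LYP-D3(BJ)/def2-SVP in the gas phase for the nitro member, -4.3 kcal/mol, is lower than that for the methoxy member, 1.6 kcal/mol.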